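Let us start with what is drawn on the board. One partner is `N#CC[N:9]=[N+:6]=[N-:1]`, a chain of three nitrogens in which N9 carries a methylene group that bears a cyano group, N6 holds the formal positive charge and the terminal N1 the formal negative one. The other partner is `CO/[CH:8]=[CH:5]\C`, an alkene in which C8 carries a methoxy group and C5 a methyl group, the two on the same side of the double bond. The product is `CO[C@H:8]1[N:9](CC#N)[N:6]=[N:1][C@H:5]1C`.

What has to happen between these two drawings? N9-C8 forms and N1-C5 forms, so the substituted nitrogen ends up on the carbon with the methoxy group, and the terminal nitrogen on the carbon with the methyl group. C8-C5 drops to a single bond. N9-N6 drops to a single bond as well. At the saddle point the reacting atoms N9, N6, N1, C5 and C8 form a ring of five atoms.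

Now we need energies, and we fix our convention once: barriers are counted from the separated molecules; unless something else is named they are given in electronic energy, in the gas phase, at B3LYP-D3(BJ)/def2-SVP. All structures, the saddle point and the minima on both sides, are optimised there, and every other level is a single point on them.

How high is the climb at the geometry's own level? We find a barrier in electronic energy above the separated molecules at B3LYP-D3(BJ)/def2-SVP in the gas phase that comes to 9.0 kcal/mol. And what does ring closure return? Here we get a reaction energy of -33.5 kcal/mol in electronic energy between the separate, relaxed molecules of the two sides at B3LYP-D3(BJ)/def2-SVP in the gas phase.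

What happens to the number when only the basis set is exchanged? The single points yield a barrier in electronic energy above the separated molecules at B3LYP-D3(BJ)/def2-TZVP//B3LYP-D3(BJ)/def2-SVP in the gas phase that comes to 12.9 kcal/mol. Put as a shift, going from B3LYP-D3(BJ)/def2-SVP to B3LYP-D3(BJ)/def2-TZVP//B3LYP-D3(BJ)/def2-SVP, in electronic energy in the gas phase, raises the barrier, counted from the separated molecules, by 4.0 kcal/mol. For the products this level has a reaction energy of -26.7 kcal/mol in electronic energy between the separate, relaxed molecules of the two sides at B3LYP-D3(BJ)/def2-TZVP//B3LYP-D3(BJ)/def2-SVP in the gas phase.

We keep the basis set of the geometry next and go through the other names. Going from B3LYP-D3(BJ)/def2-SVP to PBE0-D3(BJ)/def2-SVP//B3LYP-D3(BJ)/def2-SVP, in electronic energy in the gas phase, moves the barrier, counted from the separated molecules, by 0.0 kcal/mol, which counts as about the same. Going from B3LYP-D3(BJ)/def2-SVP to ωB97X-D/def2-SVP//B3LYP-D3(BJ)/def2-SVP, in electronic energy in the gas phase, raises the barrier, counted from the separated molecules, by 4.0 kcal/mol.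

That leaves one family with two basis sets. With the first of them we obtain a barrier in electronic energy above the separated molecules at M06-2X/6-31G(d)//B3LYP-D3(BJ)/def2-SVP in the gas phase that comes to 12.7 kcal/mol. As a shift, going from B3LYP-D3(BJ)/def2-SVP to M06-2X/6-31G(d)//B3LYP-D3(BJ)/def2-SVP, in electronic energy in the gas phase, raises the barrier, counted from the separated molecules, by 3.7 kcal/mol. With the second, the result is a barrier in electronic energy above the separated molecules at M06-2X/6-311+G(d,p)//B3LYP-D3(BJ)/def2-SVP in the gas phase that comes to 14.4 kcal/mol. For that final entry on our board, going from B3LYP-D3(BJ)/def2-SVP to M06-2X/6-311+G(d,p)//B3LYP-D3(BJ)/def2-SVP, in electronic energy in the gas phase, raises the barrier, counted from the separated molecules, by 5.4 kcal/mol. Outside that comparison, ωB97M-V/def2-TZVP, which benchmarks usually find more accurate, gives this step a barrier of 15.7 kcal/mol and a reaction energy of -37.2 kcal/mol on the same geometries.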